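The reaction as drawn, `C[N-:5][N+:2]#[C:4]C(F)(F)F.CC(=O)O[CH:6]=[CH2:8]>>CC(=O)O[C@@H:6]1[C:4](C(F)(F)F)=[N:2][N:5](C)[CH2:8]1`, has a methyl group on N5 and a trifluoromethyl group on C4, while the oxygen of an acetate ester sits on C6 and C8 is a plain methylene end. As drawn, from left to right, this step is a 1,3-dipolar cycloaddition of a nitrile imine to an alkene.

The nitrile imine `C[N-:5][N+:2]#[C:4]C(F)(F)F` brings three reacting atoms, C4, N2 and N5, in an open chain. N2 carries the formal positive charge and is triple-bonded to C4. N5 carries the formal negative charge and is joined to N2 by a single bond. Neither C4 nor N5 bears a hydrogen, and N2 has no substituent at all. The alkene `CC(=O)O[CH:6]=[CH2:8]` brings two reacting atoms, C6 and C8, joined by a double bond. C6 bears one hydrogen and the ester oxygen, and C8 bears two hydrogens. The carbonyl group of the ester stands one atom away from C6, and it is drawn the same on both sides of the arrow, as are the methyl group on N5 and the trifluoromethyl group on C4.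

Two bonds form. C4-C6 joins the substituted carbon of the nitrile imine to the oxygen-bearing carbon of the alkene, and N5-C8 joins the methylated nitrogen to the methylene end. C4-N2 drops to a double bond, and C6-C8 drops to a single bond. N5-N2 is drawn as a single bond on both sides. The product is a neutral five-membered ring of C4, N2, N5, C8 and C6, in which C6 is a stereocentre.

Counted from the separated molecules; in this class two molecules meet at the saddle point; all at B3LYP-D3(BJ)/def2-SVP in the gas phase, the geometries and harmonic frequencies too. Zero-point energy is what a molecule's vibrations keep at absolute zero; a barrier takes in its change from starting point to saddle point. A correction of +1.0 kcal/mol leads from 2.8 kcal/mol in electronic energy to 3.8 kcal/mol with zero-point energy. Over 176 counted reactions of the class: a median of +1.4 kcal/mol, +0.8 kcal/mol to +1.6 kcal/mol for four in five. Adding 1.4 kcal/mol to the electronic barrier of each of these reactions gave the one with zero-point energy to within 0.6 kcal/mol in at least four cases in five: the margin to keep. This reaction's own sum, 4.2 kcal/mol, misses the computed 3.8 kcal/mol by 0.4 kcal/mol: inside the margin.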